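The forecaster reasoned from the drawn step `CO[C:7](=O)[C@:3]1(C)[CH:2]=[CH:1][C:6](OC(F)(F)F)=[CH:5]1>>CO[C:7](=O)[C@@H:5]1[C:3](C)=[CH:2][CH:1]=[C:6]1OC(F)(F)F` that the migrating ester group would matter a great deal. As drawn, from left to right, this step is a [1,5]-sigmatropic shift of an acyl group around a cyclopentadiene ring.

Read off the structures, the five-membered ring runs through C3, C2, C1, C6 and C5 and back to C3. In the reactant C3 is the saturated ring carbon: it bears the methyl group and the ester group, whose carbonyl carbon is C7. C6 bears the trifluoromethoxy group, and C5 bears one hydrogen. In the product C5 is the saturated ring carbon, still with its hydrogen and now bonded to C7, while C3 keeps its methyl group. Both ends of the step are neutral molecules made of the same atoms. C7-C3 breaks and C7-C5 forms in the same step. C3-C2 rises to a double bond, and so does C6-C1. C5-C6 drops to a single bond, and so does C1-C2.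

The forecaster reasoned that the carbonyl orbital of the ester could accept electron density from the diene in a bridged geometry. It reasoned that acyl-type groups should therefore migrate much more easily than alkyl groups on such a ring. The forecaster thought that releasing the ester from the methyl-bearing C3 would be favourable as well. It expected the barrier to stay above that of a hydrogen shift since a heavy group must reorganise. The forecaster concluded that the ester effect and the release at C3 would set the barrier. The forecaster pictured C7 partly bonded to both C3 and C5 above the ring edge they share. It argued that such a bridged geometry would keep the two partial bonds similar, so the transition state should be central. The forecaster judged that the breaking bond C7-C3 would be a little shorter than the forming bond C7-C5.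

The computed saddle point has a single imaginary frequency of 624i cm-1. The ester carbon starts out bonded to C3, with a C7-C3 distance of 1.53 Å at the reactant end of the path. The optimised saddle point has a C7-C3 distance of 1.88 Å at the transition state. The forecast of 2.12 Å for C7-C3 came out 0.24 Å too long. The same structure shows a C7-C5 distance of 1.86 Å. The forecast of 2.22 Å for C7-C5 came out 0.36 Å too long. The new bond ends up with a C7-C5 distance of 1.52 Å at the product end of the path. C7-C5 at the transition state, 1.86 Å, and C7-C3, 1.88 Å, are about the same.

The bonding at the saddle point comes next. By bond order is meant the Wiberg bond order in the IAO basis, by charge the IAO charge, at B3LYP-D3(BJ)/def2-SVP. The two bonds in play show a bond order of 0.44 for C7-C5 at the transition state and a bond order of 0.44 for C7-C3. In the ring, the calculation has a bond order of 1.31 for C3-C2 and a bond order of 1.38 for C6-C1. Beside them stand a bond order of 1.31 for C5-C6 and a bond order of 1.46 for C1-C2. C7-C5 stands at 47% of its change in bond order, and C7-C3 stands at 53% of its change in bond order. On average the two forming and breaking bonds stand at 50% of their change in bond order, and the structure has a synchronicity of 0.95 at the transition state. The blind forecast that the transition state would be central holds: the transition state is central. Along the path the bonds change in one stage. C7-C5 makes up 52% of the stretching of the two forming and breaking bonds in the imaginary mode, and C7-C3 makes up 48% of the stretching of the two forming and breaking bonds in the imaginary mode.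

The remaining question is the energy of the step. Unless something else is named, barriers are counted from the reactant at its lowest located minimum and given in free energy (low modes after Grimme, 1 M), in the gas phase, at ωB97M-V/def2-TZVP//B3LYP-D3(BJ)/def2-SVP. The calculation assigns the step a -1.8 kcal/mol reaction energy in free energy (low modes after Grimme, 1 M) between the reactant and the product, each at its lowest located minimum at ωB97M-V/def2-TZVP//B3LYP-D3(BJ)/def2-SVP in the gas phase. The medium comes next. At B3LYP-D3(BJ)/def2-SVP, in electronic energy, the SMD (solvation model based on density) continuum model of acetonitrile in place of the gas phase moves the barrier, counted from the reactant at its lowest located minimum, by 0.6 kcal/mol: the two values count as about the same. At B3LYP-D3(BJ)/def2-SVP, in electronic energy, the SMD (solvation model based on density) continuum model of toluene in place of the gas phase moves the barrier, counted from the reactant at its lowest located minimum, by 0.4 kcal/mol: the two values count as about the same. The barrier itself stands at the end. On the geometries optimised at B3LYP-D3(BJ)/def2-SVP, the saddle point's and those of the minima on both sides, the barrier in free energy (low modes after Grimme, 1 M) above the reactant at its lowest located minimum in the gas phase comes to 28.0 kcal/mol at B3LYP-D3(BJ)/def2-SVP, 28.4 kcal/mol at B3LYP/6-31G(d), 29.8 kcal/mol at B3LYP-D3(BJ)/def2-TZVP, 27.7 kcal/mol at PBE0-D3(BJ)/def2-TZVP and 31.4 kcal/mol at ωB97M-V/def2-TZVP. The blind forecast of 22.0 kcal/mol for the barrier in free energy (low modes after Grimme, 1 M) above the reactant at its lowest located minimum at ωB97M-V/def2-TZVP//B3LYP-D3(BJ)/def2-SVP in the gas phase came out 9.4 kcal/mol too low.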